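`Clc1cccc([C:5]#[N+:2][CH-:3][C:7](C2CC2)=[O:1])c1`

Exam question: which numbers can be quoted as the barrier of the step below, and what does each of them count?

C5 carries a chlorophenyl ring and is triply bonded to N2, which bears the formal positive charge. N2 is joined to C3, a carbon with one hydrogen and the formal negative charge. C3 is bonded to C7, which carries a cyclopropyl group and the carbonyl oxygen O1. The step as drawn is `Clc1cccc([C:5]#[N+:2][CH-:3][C:7](C2CC2)=[O:1])c1>>Clc1cccc(-[c:5]2[o:1][c:7](C3CC3)[cH:3][n:2]2)c1`.

As drawn, from left to right, this step is a ring closure of a C-acyl nitrile ylide to an oxazole.

The product as drawn has a five-membered ring. C5-O1 forms, C5-N2 drops to a double bond, C7-O1 drops to a single bond and C3-C7 rises to a double bond. How high is the saddle point on the way to that ring? What becomes of that height when the kind of energy changes? From which point is it counted?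

For the numbers that now come, unless the sentence names something else, read every energy as electronic energy at ωB97M-V/def2-TZVP on geometries from B3LYP-D3(BJ)/def2-SVP in the gas phase and every barrier as measured from the reactant at its lowest located minimum. On this footing the step has a barrier of 0.7 kcal/mol in electronic energy above the reactant at its lowest located minimum at ωB97M-V/def2-TZVP//B3LYP-D3(BJ)/def2-SVP in the gas phase.

Zero-point energy is the first term to enter, and the step then has a barrier of 0.6 kcal/mol in electronic energy with zero-point energy above the reactant at its lowest located minimum at ωB97M-V/def2-TZVP//B3LYP-D3(BJ)/def2-SVP in the gas phase. Thermal terms come next, with a barrier of 0.0 kcal/mol in enthalpy above the reactant at its lowest located minimum at ωB97M-V/def2-TZVP//B3LYP-D3(BJ)/def2-SVP in the gas phase.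

The activation quantity that enters a rate constant is the gap between the saddle point and the reactant state with thermal and entropy terms both counted. The harmonic treatment gives a barrier of 1.9 kcal/mol in free energy (harmonic, 1 atm) above the reactant at its lowest located minimum at ωB97M-V/def2-TZVP//B3LYP-D3(BJ)/def2-SVP in the gas phase. Seen as a shift, the barrier, counted from the reactant at its lowest located minimum, rises by 1.2 kcal/mol when free energy (harmonic, 1 atm) takes the place of electronic energy at B3LYP-D3(BJ)/def2-SVP in the gas phase.

The treatment of the low modes is the next choice, and it gives a barrier of 1.4 kcal/mol in free energy (low modes after Grimme, 1 atm) above the reactant at its lowest located minimum at ωB97M-V/def2-TZVP//B3LYP-D3(BJ)/def2-SVP in the gas phase. Seen in the same way, the barrier, counted from the reactant at its lowest located minimum, moves by 0.7 kcal/mol when free energy (low modes after Grimme, 1 atm) takes the place of electronic energy at B3LYP-D3(BJ)/def2-SVP in the gas phase: the two values count as about the same.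

The standard state is the last choice. With harmonic modes, it gives a barrier of 1.9 kcal/mol in free energy (harmonic, 1 M) above the reactant at its lowest located minimum at ωB97M-V/def2-TZVP//B3LYP-D3(BJ)/def2-SVP in the gas phase. With the low modes treated, it gives a barrier of 1.4 kcal/mol in free energy (low modes after Grimme, 1 M) above the reactant at its lowest located minimum at ωB97M-V/def2-TZVP//B3LYP-D3(BJ)/def2-SVP in the gas phase.

From where is the barrier counted? This step has one reactant, and the minimum at the reactant end of the path is a starting point of its own, with a barrier of 0.7 kcal/mol in electronic energy above the minimum at the reactant end of the path at ωB97M-V/def2-TZVP//B3LYP-D3(BJ)/def2-SVP in the gas phase.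

Where does the step lead? The product is `Clc1cccc(-c2ncc(C3CC3)o2)c1`. The step has a reaction energy of -38.9 kcal/mol in electronic energy between the minima at the two ends of the path at B3LYP-D3(BJ)/def2-SVP in the gas phase. The step shows a reaction energy of -47.2 kcal/mol in electronic energy between the minima at the two ends of the path at ωB97M-V/def2-TZVP//B3LYP-D3(BJ)/def2-SVP in the gas phase.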